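`[CH2:3]=[S+:5][O-:7].C[C:4](C)=[CH:9]C(F)(F)F`

Start with the ring of five atoms in which the bonds change: C3, S5 and O7 come from one molecule, C4 and C9 from the other. You can see them in the step as drawn: `[CH2:3]=[S+:5][O-:7].C[C:4](C)=[CH:9]C(F)(F)F>>C[C:4]1(C)[CH2:3][S:5][O:7][C@@H:9]1C(F)(F)F`. The step drawn here, read from left to right, is a 1,3-dipolar cycloaddition of a sulfine (a thiocarbonyl oxide) to an alkene.

What does each molecule bring? On the left you have the sulfine `[CH2:3]=[S+:5][O-:7]`. Its methylene end, C3, is double-bonded to S5; S5 carries the positive formal charge and O7 the negative one. Beside it stands the alkene `C[C:4](C)=[CH:9]C(F)(F)F`, whose double bond joins C4 and C9. On C4 you find two methyl groups, and on C9 one hydrogen and the trifluoromethyl group.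

Which ends meet? C3 meets C4, and C3-C4 forms as a new bond. O7 meets C9, and the new bond O7-C9 closes the ring. And what is gone on the product side? The two drawn double bonds: C3-S5 drops to a single bond, and C4-C9 drops to a single bond. The two formal charges are gone as well, and you are left with one neutral molecule, `C[C:4]1(C)[CH2:3][S:5][O:7][C@@H:9]1C(F)(F)F`. In it, C4 is a quaternary carbon and C9 is a stereocentre, drawn with one configuration.

The geometries, the harmonic frequencies and the energies all come from one level, B3LYP-D3(BJ)/def2-SVP in the gas phase; in this class two molecules become one; each reaction energy is the difference between the separate, relaxed molecules of the two sides: what the product side has, less what the reactant side has; each species counts as an ideal gas at 1 atm, 298.15 K. This step's reaction energy is -43.3 kcal/mol in electronic energy and -23.8 kcal/mol in free energy: a correction of +19.5 kcal/mol. By itself the entropy term is +15.7 kcal/mol: of two molecules' translation and rotation only one molecule's is left in the product; the rest of the correction, +3.8 kcal/mol, is zero-point energy and thermal enthalpy. Taking every class together, over 22,021 computed steps in which two molecules become one, none larger than 28 non-hydrogen atoms, around a median of +18.1 kcal/mol, four in five of the corrections lie from +16.1 kcal/mol to +19.7 kcal/mol; a step of an unknown class can go by this: add 18.1 kcal/mol to its electronic reaction energy, give or take 2.0 kcal/mol. The margin is too narrow for some kinds of joining, though, whose correction is only about 15 kcal/mol. Among 512 counted steps of this class the median correction is +18.6 kcal/mol; +17.7 kcal/mol to +19.7 kcal/mol holds four in five; this step lies inside that range. The class's rule gives a further step's reaction energy in free energy as its electronic reaction energy plus 18.6 kcal/mol, give or take 1.1 kcal/mol, that range's farthest reach from its median; it is the correction's spread that the margin measures: how accurate the reaction energy is at this level is another matter. For this step the coarser estimate is -25.2 kcal/mol, the computed value -23.8 kcal/mol: 1.4 kcal/mol away, inside the coarser rule's margin of 2.0 kcal/mol. With the class known, -43.3 kcal/mol plus 18.6 kcal/mol comes to -24.7 kcal/mol, which leaves 0.9 kcal/mol to the computed -23.8 kcal/mol, inside the class's margin of 1.1 kcal/mol; here the class's rule comes nearer. Oxidised sulfur needs a larger basis than def2-SVP. On the same geometries the more reliable ωB97M-V/def2-TZVP gives this step an electronic reaction energy of -33.4 kcal/mol.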